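`CC[C:8]#[N+:3][CH-:2]/[C:1](C)=[N:4]/c1ccncc1`

B: How close has N4 come to C8 when this step reaches the top of its climb?

A: Here is the step as drawn: `CC[C:8]#[N+:3][CH-:2]/[C:1](C)=[N:4]/c1ccncc1>>CC[c:8]1[n:3][cH:2][c:1](C)[n:4]1-c1ccncc1`. As drawn, from left to right, this step is a ring closure of a C-imidoyl nitrile ylide to an imidazole.

B: Walk me through the left-hand structure. What is joined to what?

A: The chain runs C8, N3, C2, C1, N4. C8 carries the ethyl group and is triple-bonded to N3, which bears the formal positive charge. C2 is a CH carbon with the formal negative charge. C1 carries the methyl group and is double-bonded to N4, and N4 carries the pyridine ring.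

B: And the right-hand structure?

A: It has a five-membered ring. One bond forms, C8-N4, and that closes the ring. Drawn with localised bonds, the product also has C8-N3 down from triple to double, C1-N4 drops to a single bond, and C2-C1 rises to a double bond.

B: Then two things are open. How far apart are C8 and N4 at the saddle point, and how far has the new bond come there?

A: The bond orders are of Wiberg's kind, in the IAO basis and the charges are IAO charges, at B3LYP-D3(BJ)/def2-SVP. The optimised saddle point has C8-N4 measuring 2.63 Å at the transition state and a C8-N4 bond order of 0.15. For scale, the ring in the product has C8-N4 measuring 1.39 Å at the product end of the path. C8-N4 has covered 7% of the way to its product bond order at the transition state. The transition state is early.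

B: What about the three bonds inside the chain?

A: The same structure carries a C2-C1 bond order of 1.20 at the transition state, a C1-N4 bond order of 1.61 and a C8-N3 bond order of 2.15.

B: C8 and N4 are the atoms that join. What do their charges do on the way to the saddle point?

A: For the nitrogen, the calculation has -0.33 e on N4 at the reactant end of the path and -0.34 e on N4 at the transition state. Its partner carries 0.06 e on C8 at the reactant end of the path and 0.12 e on C8 at the transition state.

B: How high is the climb, and does the number depend on the functional?

A: The level is PBE0-D3(BJ)/def2-TZVP//B3LYP-D3(BJ)/def2-SVP in the gas phase, the energies are given in electronic energy and a barrier is counted from the reactant at its lowest located minimum, unless something else is named. In the calculation, keeping the structures of the saddle point and of the minima on both sides as B3LYP-D3(BJ)/def2-SVP gave them, the barrier in electronic energy above the reactant at its lowest located minimum in the gas phase is 1.2 kcal/mol at B3LYP-D3(BJ)/def2-SVP, 0.8 kcal/mol at ωB97M-V/def2-TZVP, 1.1 kcal/mol at ωB97X-D/6-311+G(d,p), 1.2 kcal/mol at ωB97X-D/def2-SVP and 1.4 kcal/mol at PBE0-D3(BJ)/def2-TZVP.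

B: What does a polar continuum do to it?

A: Going from the gas phase to a conductor-like polarizable continuum model of acetonitrile at B3LYP-D3(BJ)/def2-SVP, in electronic energy, moves the barrier, counted from the reactant at its lowest located minimum, by 0.9 kcal/mol: the two values count as about the same.

B: Where does the step end?

A: The path closes with a reaction energy of -58.2 kcal/mol in electronic energy between the reactant and the product, each at its lowest located minimum at PBE0-D3(BJ)/def2-TZVP//B3LYP-D3(BJ)/def2-SVP in the gas phase.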